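`CS/[CH:2]=[CH:7]/[CH:8]=[CH2:9].FC(F)C[CH:6]=[O:1]`

A methylthio group sits on C2, at one end of the diene in `CS/[CH:2]=[CH:7]/[CH:8]=[CH2:9].FC(F)C[CH:6]=[O:1]>>CS[C@H:2]1[CH:7]=[CH:8][CH2:9][O:1][C@@H:6]1CC(F)F`, and a difluoroethyl group sits on C6, the carbonyl carbon of the aldehyde. C9 is a bare methylene end, and O1 is the carbonyl oxygen. The step drawn here, read from left to right, is a hetero-Diels-Alder reaction of a diene with a heterodienophile. C2-C6 forms and C9-O1 forms. C7-C8 rises to a double bond. C2-C7 drops to a single bond, C8-C9 drops to a single bond and C6-O1 drops to a single bond. The product is a six-membered ring that holds O1, with the two substituents on neighbouring saturated carbons. The path studied is exo, and the reacting atoms form a ring of six atoms at the transition state.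

From the structures one would expect the sulfur lone pair to raise the occupied orbitals of the diene. The two fluorines should make the aldehyde a better acceptor. Both effects should lower the barrier relative to an unsubstituted pair. The forecaster argued that joining C2 to C6 would not be the pairing where the sulfur donor would help most. The forecaster judged the electronic help to be partial. The forecaster reasoned that two pi bonds would be traded for two sigma bonds. The new carbon-oxygen single bond should be strong and the change clearly downhill. The forecaster expected less release than in an all-carbon case because the carbon-oxygen pi bond given up should be strong.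

Here the level is ωB97M-V/def2-TZVP//B3LYP-D3(BJ)/def2-SVP in the gas phase, energies are told in electronic energy and a barrier is measured from the separated molecules, save where something else is named. The calculation finds a 25.1 kcal/mol barrier at ωB97M-V/def2-TZVP//B3LYP-D3(BJ)/def2-SVP in the gas phase, in electronic energy, above the separated molecules. For this climb, the blind forecast of 26.0 kcal/mol for the barrier in electronic energy above the separated molecules at ωB97M-V/def2-TZVP//B3LYP-D3(BJ)/def2-SVP in the gas phase was 0.9 kcal/mol too high, which counts as a hit.

Zero-point energy leads to a 27.9 kcal/mol barrier at ωB97M-V/def2-TZVP//B3LYP-D3(BJ)/def2-SVP in the gas phase, in electronic energy with zero-point energy, above the separated molecules. Enthalpy brings a 26.6 kcal/mol barrier at ωB97M-V/def2-TZVP//B3LYP-D3(BJ)/def2-SVP in the gas phase, in enthalpy, above the separated molecules. The free energy of activation is the free-energy difference between the saddle point and the starting point of the count, the quantity that enters a rate. The harmonic treatment has a 42.9 kcal/mol barrier at ωB97M-V/def2-TZVP//B3LYP-D3(BJ)/def2-SVP in the gas phase, in free energy (harmonic, 1 atm), above the separated molecules. The treatment of low modes after Grimme has a 42.9 kcal/mol barrier at ωB97M-V/def2-TZVP//B3LYP-D3(BJ)/def2-SVP in the gas phase, in free energy (low modes after Grimme, 1 atm), above the separated molecules. With the standard state changed, the two treatments give a 41.0 kcal/mol barrier at ωB97M-V/def2-TZVP//B3LYP-D3(BJ)/def2-SVP in the gas phase, in free energy (harmonic, 1 M), above the separated molecules and a 41.1 kcal/mol barrier at ωB97M-V/def2-TZVP//B3LYP-D3(BJ)/def2-SVP in the gas phase, in free energy (low modes after Grimme, 1 M), above the separated molecules.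

The count can also start from the complex that the partners form. From that zero the climb comes to a 29.1 kcal/mol barrier at ωB97M-V/def2-TZVP//B3LYP-D3(BJ)/def2-SVP in the gas phase, in electronic energy, above the complex of the two partners. Its free-energy counterpart is a 32.9 kcal/mol barrier at ωB97M-V/def2-TZVP//B3LYP-D3(BJ)/def2-SVP in the gas phase, in free energy (low modes after Grimme, 1 atm), above the complex of the two partners. Counted from the complex of the two partners the barrier in electronic energy at B3LYP-D3(BJ)/def2-SVP in the gas phase is 7.5 kcal/mol higher than counted from the separated molecules. Keep basis-set superposition in mind: with a double-zeta basis, partners that sit close use each other's basis functions, so the complex and the saddle point both come out a few kcal/mol too low relative to the separated molecules.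

The remaining question is where the step leads. The step has a reaction energy of -20.4 kcal/mol at B3LYP-D3(BJ)/def2-SVP in the gas phase, in electronic energy, between the minima at the two ends of the path. The refined treatment has a reaction energy of -23.9 kcal/mol at ωB97M-V/def2-TZVP//B3LYP-D3(BJ)/def2-SVP in the gas phase, in electronic energy, between the minima at the two ends of the path. The free molecules show a reaction energy of -27.9 kcal/mol at ωB97M-V/def2-TZVP//B3LYP-D3(BJ)/def2-SVP in the gas phase, in electronic energy, between the separate, relaxed molecules of the two sides. The blind forecast of -18.0 kcal/mol for the reaction energy in electronic energy between the separate, relaxed molecules of the two sides at ωB97M-V/def2-TZVP//B3LYP-D3(BJ)/def2-SVP in the gas phase was 9.9 kcal/mol too high.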